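Let us begin with what sits around the atoms that react, reading it straight off the board: `C[CH2:6]C.C[CH:2](CO)[CH:1]=O>>C[CH2:2]CO.C[CH:6](C)[CH:1]=O`. In the molecule written on the left, the middle carbon C6 carries two methyl groups and the hydrogen H6. In the other molecule, C2 carries a methyl group, a hydroxymethyl group and a formyl group, and the carbon of that formyl group is C1. Neither C6 nor C2 has a double bond on it. On the right of the arrow we find the same groups in new places: C2 bears the former H6, and C6 bears the formyl carbon C1. So C1 moves from C2 to C6, and H6 moves from C6 to C2. Counting bonds, we see that C6-H6 and C1-C2 break, and that C2-H6 and C6-C1 form. At the transition state the reacting atoms C1, C2, H6 and C6 make a ring of four atoms. Throughout, by bond order is meant the Wiberg bond order in the IAO basis.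

What would someone with only these structures look for? The forecaster reasoned that this is a sigma-bond exchange, and mistakenly took it to have no polar handle and no pi system to relay the electrons, though the migrating carbon C1 has a polar C=O pi bond. On that premise, the forecaster judged such a four-center exchange of saturated bonds to be electronically disfavored. It reasoned that two strong bonds should be largely broken before the new ones are well formed. The barrier should reach the scale of the bond strengths themselves. The forecaster reasoned that C2 and C6 are both secondary, so the exchange should be close to thermoneutral. The forecaster expected a transition state roughly midway between the two ends. The forecaster argued that C1-C2 is the weaker and longer of the two bonds that break. It thought that carbon-hydrogen bonds are short and harder to stretch. C1-C2 was expected to loosen first, with the hydrogen transfer and the closure of C6-C1 catching up afterward. Two stages would come from that: a phase of mainly C1-C2 stretching, then a phase in which H6 and C1 settle on their new partners.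

Now we leave the drawing and walk along the path from the reactant end, keeping the ring of four atoms in view. Unless something else is named, an energy here is an electronic energy at B3LYP-D3(BJ)/def2-SVP in the gas phase, and a barrier is counted from the complex of the two partners. Our first stop lies near the start of the stretch, and what we look at there is where the ring atoms stand. At 2% of the stretch of the path in which the bonds change the electronic energy at B3LYP-D3(BJ)/def2-SVP in the gas phase is 23.5 kcal/mol above the complex of the two partners, with C2-H6 at 2.13 Å (bond order 0.00), C6-C1 at 2.58 Å (0.05), C6-H6 at 1.08 Å (0.84), C1-C2 at 1.55 Å (0.94).

Our eyes go next to the top of the climb, and the thing to ask is where it lies. The transition state lies at 60% of the stretch of the path in which the bonds change. And what do the four bonds look like up there? At 60% of the stretch of the path in which the bonds change the electronic energy at B3LYP-D3(BJ)/def2-SVP in the gas phase is 79.5 kcal/mol above the complex of the two partners, with C2-H6 at 1.52 Å (bond order 0.21), C6-C1 at 1.90 Å (0.49), C6-H6 at 1.49 Å (0.22), C1-C2 at 1.92 Å (0.49).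

The height deserves its own line on the board. The calculation gives a barrier of 79.5 kcal/mol in electronic energy above the complex of the two partners at B3LYP-D3(BJ)/def2-SVP in the gas phase. Beside it we write a barrier of 82.6 kcal/mol in electronic energy above the complex of the two partners at ωB97M-V/def2-TZVP//B3LYP-D3(BJ)/def2-SVP in the gas phase. On the height of the climb, the blind forecast of 92.0 kcal/mol for the barrier in electronic energy above the complex of the two partners at B3LYP-D3(BJ)/def2-SVP in the gas phase was 12.5 kcal/mol too high. For the place of the saddle point on the path, the blind forecast that the transition state would be central holds: judged by how far the bond changes have come, the transition state is central.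

Do the bonds change together or one after the other? Take the two carbon-carbon bonds. C1-C2 is half changed at 60% of the stretch of the path in which the bonds change, and C6-C1 is half changed at 60% of that stretch. Concerning their sequence, the blind forecast that C1-C2 would change before C6-C1 along the path does not hold: along the path C1-C2 and C6-C1 change together. H6 has its own two bonds to look at. C6-H6 is half changed at 53% of the stretch of the path in which the bonds change, and C2-H6 is half changed at 67% of that stretch. The blind forecast that the path would run in two stages does not hold: along the path the bonds change in one stage.

One more look, past the saddle point, at the same four bonds. At 75% of the stretch of the path in which the bonds change the electronic energy at B3LYP-D3(BJ)/def2-SVP in the gas phase is 54.7 kcal/mol above the complex of the two partners, with C2-H6 at 1.12 Å (bond order 0.65), C6-C1 at 1.77 Å (0.80), C6-H6 at 1.91 Å (0.02), C1-C2 at 2.08 Å (0.20). The point at 75% of that stretch is not the path's end: its energy stands 58.6 kcal/mol above the minimum at the product end of the path. The whole step has a reaction energy in electronic energy between the minima at the two ends of the path at B3LYP-D3(BJ)/def2-SVP in the gas phase that comes to -3.9 kcal/mol.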